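`CC(=O)O/[CH:6]=[CH:3]/[CH2:8][CH2:2]/[CH:4]=[CH:5]/C>>CC(=O)O[C@H:6]([C@@H:5](C)[CH:4]=[CH2:2])[CH:3]=[CH2:8]`

`C/[CH:5]=[CH:4]/[CH2:2][CH2:8]/[CH:3]=[CH:6]/C(N)=O>>C[C@@H:5]([CH:4]=[CH2:2])[C@@H:6](C(N)=O)[CH:3]=[CH2:8]`

Each of the two reactions drawn here, read from left to right, is a Cope rearrangement.

In both the acetoxy member and the carbamoyl member, the reacting atoms are the same six carbons, a chain that runs C5, C4, C2, C8, C3, C6. Each reactant is an open-chain diene: the double bonds C5-C4 and C3-C6 stand at the two ends of this chain, and the methylene carbons C2 and C8 link them. C5 carries a methyl group in both reactants. The new bond C5-C6 forms between the chain ends, and the bond between the two methylene carbons, C2-C8, breaks. C5-C4 drops to a single bond and C3-C6 drops to a single bond; C4-C2 rises to a double bond and C8-C3 rises to a double bond. The one group that is changed sits directly on C6, an atom that gains a bond: the acetoxy member has an acetoxy group there, bound through its oxygen, and the carbamoyl member has a carbamoyl group, bound through its carbonyl carbon. Each product is again a diene, with a vinyl group on C5 and a vinyl group on C6, and these two carbons are now bonded to each other. C5 keeps its methyl group, and C6 keeps the acetoxy or carbamoyl group.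

At 1.0 kcal/mol or less a gap counts as too close to call; the numbers compared are electronic energies at B3LYP-D3(BJ)/def2-SVP; the energies in both media rest on the geometries optimised in the gas phase; the zero of both barriers is the reactant at its lowest located minimum.

In the gas phase the barrier is 34.4 kcal/mol for the acetoxy member and 32.1 kcal/mol for the carbamoyl member; between the two lies a gap of 2.3 kcal/mol, the carbamoyl member being the lower.

For the acetoxy member the barrier in a conductor-like polarizable continuum model of acetonitrile is 33.9 kcal/mol, for the carbamoyl member it is 32.5 kcal/mol: the two lie 1.4 kcal/mol apart, and the carbamoyl member has the lower barrier.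

With the change of medium the acetoxy member's barrier moves by -0.5 kcal/mol and the carbamoyl member's by +0.4 kcal/mol; the gap between the two, counted as the carbamoyl member's barrier less the acetoxy member's, changes from -2.3 kcal/mol to -1.4 kcal/mol, by 0.9 kcal/mol.

Among 249 counted pairs that 192 reactions of the class form, by size, the median move is 0.2 kcal/mol for a barrier and 0.3 kcal/mol for a gap, and eight gaps of ten move by 0.5 kcal/mol or less; 150 of the pairs have a gap that is called in the gas phase: in the conductor-like model of acetonitrile the order is kept in 144 of these, turned round in none and too close to call in 6; this pair is one of those counted.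

Where a further pair of the class comes in, what the gap is in the gas phase serves as the estimate in the conductor-like model of acetonitrile, and 0.5 kcal/mol is what eight of ten keep within; a single barrier moves no further here than a gap: 0.2 kcal/mol in the median against 0.3 kcal/mol; what is counted is how the change of medium carries through a pair, not the error of the continuum model.

This pair's gap moves by 0.9 kcal/mol, beyond the 0.5 kcal/mol that eight of ten keep; the carbamoyl member has the lower barrier in the gas phase and in the conductor-like model of acetonitrile alike: the order holds.

How often such an estimate holds was counted on some computed cases of the class; for further cases it may hold less often.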